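`C[C:9](=O)[C:3](C)(N)[NH:5][CH:8]=[O:7]`

I start with the bonds. C9-H8 forms. C8-H8 breaks, C3-C9 breaks, N5-C8 breaks. That is one new bond against three that are lost, all in the same step.

Now I place them on the molecule, `C[C:9](=O)[C:3](C)(N)[NH:5][CH:8]=[O:7]`. C3 is the central carbon. It holds a methyl group, an amino group, the acetyl carbon C9 and the nitrogen N5. N5 bears the formyl group, which is C8 with its hydrogen H8 and its oxygen O7.

I walk through what happens. H8 leaves C8 and goes to C9. C9 lets go of C3 and, with H8 on it, becomes the aldehyde `CC=O`. C8 has then given up both H8 and N5 and keeps only O7. That fragment is carbon monoxide, `[C-]#[O+]`. C3 and N5 stay joined. C3-N5 rises to a double bond, and what remains is `[H]/N=C(\C)N`. Three fragments come out of one molecule.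

Next, the saddle point. I trace H8, C8, N5, C3, C9 and back to H8. Five of the six named atoms form a ring there. O7 stands outside the ring, and so does the changing bond C8-O7.

The geometries come from one level only, B3LYP-D3(BJ)/def2-SVP. The saddle point and the minima on both sides were optimised there. Every other level is a single point on those structures.

Before any energy I fix the convention: unless something else is named, an energy here is an electronic energy at B3LYP-D3(BJ)/def2-SVP in the gas phase, and a barrier is counted from the minimum at the reactant end of the path.

How high is the barrier at the geometry's own level? The calculation finds a 68.3 kcal/mol barrier in electronic energy above the minimum at the reactant end of the path at B3LYP-D3(BJ)/def2-SVP in the gas phase. Where does the product end lie? I get a 22.2 kcal/mol reaction energy in electronic energy between the minima at the two ends of the path at B3LYP-D3(BJ)/def2-SVP in the gas phase.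

What does the dispersion term do to this barrier? I take it off and see a 68.6 kcal/mol barrier in electronic energy above the minimum at the reactant end of the path at B3LYP/def2-SVP//B3LYP-D3(BJ)/def2-SVP in the gas phase. Put as a shift, at B3LYP-D3(BJ)/def2-SVP, in electronic energy, the D3(BJ) dispersion term moves the barrier, counted from the minimum at the reactant end of the path, by 0.3 kcal/mol, which counts as about the same. The product end is now a 19.7 kcal/mol reaction energy in electronic energy between the minima at the two ends of the path at B3LYP/def2-SVP//B3LYP-D3(BJ)/def2-SVP in the gas phase.

What does the next level on my list make of the same saddle point? The single points yield a 76.5 kcal/mol barrier in electronic energy above the minimum at the reactant end of the path at M06-2X/def2-TZVP//B3LYP-D3(BJ)/def2-SVP in the gas phase. Against the geometry's own level, in electronic energy in the gas phase, the change from B3LYP-D3(BJ)/def2-SVP to M06-2X/def2-TZVP//B3LYP-D3(BJ)/def2-SVP raises the barrier, counted from the minimum at the reactant end of the path, by 8.2 kcal/mol. For the two ends I note an 18.4 kcal/mol reaction energy in electronic energy between the minima at the two ends of the path at M06-2X/def2-TZVP//B3LYP-D3(BJ)/def2-SVP in the gas phase.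

One level is left. Its answer for the two ends is a 17.1 kcal/mol reaction energy in electronic energy between the minima at the two ends of the path at ωB97M-V/def2-TZVP//B3LYP-D3(BJ)/def2-SVP in the gas phase. For the climb it returns a 76.6 kcal/mol barrier in electronic energy above the minimum at the reactant end of the path at ωB97M-V/def2-TZVP//B3LYP-D3(BJ)/def2-SVP in the gas phase. Here in electronic energy in the gas phase, the change from B3LYP-D3(BJ)/def2-SVP to ωB97M-V/def2-TZVP//B3LYP-D3(BJ)/def2-SVP raises the barrier, counted from the minimum at the reactant end of the path, by 8.3 kcal/mol.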